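Read the two partners as drawn. The ylide `C/[N+:4]([CH2-:1])=[CH:9]/C#N` is a chain of three atoms, C1, N4 and C9. C1 is a bare methylene end with the formal negative charge, N4 carries a methyl group and the formal positive charge, and C9 bears a cyano group. The alkyne `C[C:5]#[CH:2]` has a methyl group on C5 and a hydrogen on C2.

What must happen to reach `C[N:4]1[CH2:1][C:5](C)=[CH:2][C@@H:9]1C#N`? C9-C2 forms and C1-C5 forms. The product as drawn has a five-membered ring, and the triple bond of the alkyne has become a double bond inside it, while the N4-C9 double bond of the ylide has become a single bond.

How high should the climb be? The forecaster reasoned that the ylide is a reactive partner whose barriers are small by nature. It thought that the cyano group steadies the ylide somewhat. The forecaster judged that the alkyne lacks any group that would sharpen the interaction, so it expected a barrier above that of better prepared partners.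

How much energy should be set free? The forecaster argued that two new single bonds are bought with two pi bonds and with the charge separation of the ylide. It expected a strongly exothermic step.

A convention comes before any value: unless something else is named, an energy here is an electronic energy at ωB97M-V/def2-TZVP on geometries from B3LYP-D3(BJ)/def2-SVP in the gas phase, and a barrier is counted from the separated molecules. For this saddle point the calculation finds a 5.7 kcal/mol barrier in electronic energy above the separated molecules at ωB97M-V/def2-TZVP//B3LYP-D3(BJ)/def2-SVP in the gas phase. On the height of the climb, the blind forecast of 14.0 kcal/mol for the barrier in electronic energy above the separated molecules at ωB97M-V/def2-TZVP//B3LYP-D3(BJ)/def2-SVP in the gas phase was 8.3 kcal/mol too high. The two sides of the reaction are separated by a -75.9 kcal/mol reaction energy in electronic energy between the separate, relaxed molecules of the two sides at ωB97M-V/def2-TZVP//B3LYP-D3(BJ)/def2-SVP in the gas phase. The blind forecast of -52.0 kcal/mol for the reaction energy in electronic energy between the separate, relaxed molecules of the two sides at ωB97M-V/def2-TZVP//B3LYP-D3(BJ)/def2-SVP in the gas phase was 23.9 kcal/mol too high.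

What does the same saddle point give in other kinds of energy? Zero-point energy is the vibrational energy that a molecule keeps even in its lowest vibrational state. With it included one obtains a 7.2 kcal/mol barrier in electronic energy with zero-point energy above the separated molecules at ωB97M-V/def2-TZVP//B3LYP-D3(BJ)/def2-SVP in the gas phase. The next kind is a 6.4 kcal/mol barrier in enthalpy above the separated molecules at ωB97M-V/def2-TZVP//B3LYP-D3(BJ)/def2-SVP in the gas phase. Then comes a 19.0 kcal/mol barrier in free energy (harmonic, 1 atm) above the separated molecules at ωB97M-V/def2-TZVP//B3LYP-D3(BJ)/def2-SVP in the gas phase. Treating the low modes differently leads to an 18.8 kcal/mol barrier in free energy (low modes after Grimme, 1 atm) above the separated molecules at ωB97M-V/def2-TZVP//B3LYP-D3(BJ)/def2-SVP in the gas phase. The other standard state yields a 17.1 kcal/mol barrier in free energy (harmonic, 1 M) above the separated molecules at ωB97M-V/def2-TZVP//B3LYP-D3(BJ)/def2-SVP in the gas phase.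

What do other levels make of the same geometries? Side by side, with the saddle point and the minima on both sides kept as optimised at B3LYP-D3(BJ)/def2-SVP, the barrier in electronic energy above the separated molecules in the gas phase comes to 3.4 kcal/mol at B3LYP-D3(BJ)/def2-SVP, 6.1 kcal/mol at M06-2X/def2-TZVP, 4.0 kcal/mol at PBE0-D3(BJ)/def2-TZVP, 7.6 kcal/mol at ωB97X-D/def2-TZVP and 5.7 kcal/mol at ωB97M-V/def2-TZVP. Against the geometry's own level the shifts can be taken one at a time: set against B3LYP-D3(BJ)/def2-SVP, PBE0-D3(BJ)/def2-TZVP//B3LYP-D3(BJ)/def2-SVP moves the barrier, counted from the separated molecules, by 0.6 kcal/mol, which counts as about the same, both in electronic energy in the gas phase. Set against B3LYP-D3(BJ)/def2-SVP, M06-2X/def2-TZVP//B3LYP-D3(BJ)/def2-SVP raises the barrier, counted from the separated molecules, by 2.8 kcal/mol, both in electronic energy in the gas phase. Set against B3LYP-D3(BJ)/def2-SVP, ωB97X-D/def2-TZVP//B3LYP-D3(BJ)/def2-SVP raises the barrier, counted from the separated molecules, by 4.2 kcal/mol, both in electronic energy in the gas phase.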